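`COC(OC)[N+:7]([BH3-:6])=[CH2:5]>>COC(OC)[N:7]([BH2:6])[CH3:5]`

`COc1ccc([N+:7]([BH3-:6])=[CH2:5])cc1>>COc1ccc([N:7]([BH2:6])[CH3:5])cc1`

Read from left to right, both reactions drawn here are of one class: each is a hydride shift from boron to carbon in the Lewis adduct of a borane and an imine.

The single change between the two structures is the group on N7. In the dimethoxymethyl member, N7 carries a carbon that bears one hydrogen and two methoxy groups. In the 4-methoxyphenyl member, N7 carries a benzene ring through one ring carbon, with a methoxy group on the ring carbon directly opposite. Everything else in the drawings is common to both.

Both reactants have the same core. N7 has a formal positive charge, a double bond to the methylene carbon C5 and a single bond to B6. B6 has a formal negative charge and three hydrogens, one of them H6. In both members H6-C5 forms and B6-H6 breaks, while C5-N7 drops to a single bond.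

The varied group therefore sits on N7, next to C5 and B6. N7 itself keeps all three of its neighbours. In the 4-methoxyphenyl member, the methoxy group lies further off, across the ring.

Each product is neutral as drawn, with no formal charges. N7 carries its group, a methyl group built from C5 and the former H6, and B6, which keeps two hydrogens.

Gaps of 1.0 kcal/mol or less are left uncalled; both media use one set of geometries, optimised in the gas phase; the barriers are given in electronic energy, all of them at B3LYP-D3(BJ)/def2-SVP; for either member a barrier is the height above the reactant at its lowest located minimum.

The dimethoxymethyl member comes to a barrier of 27.2 kcal/mol in the gas phase, the 4-methoxyphenyl member to one of 28.0 kcal/mol; at 0.8 kcal/mol apart the two are too close to call.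

In a conductor-like polarizable continuum model of toluene, the dimethoxymethyl member has a barrier of 28.4 kcal/mol and the 4-methoxyphenyl member one of 29.6 kcal/mol: the two lie 1.2 kcal/mol apart, and the dimethoxymethyl member has the lower barrier.

With the change of medium the dimethoxymethyl member's barrier moves by +1.2 kcal/mol and the 4-methoxyphenyl member's by +1.6 kcal/mol; with its sign, as the 4-methoxyphenyl member's barrier less the dimethoxymethyl member's, the gap reads +0.8 kcal/mol and then +1.2 kcal/mol: a move of 0.4 kcal/mol.

Taking the counted pairs of the class together, 115 pairs of 80 reactions, 1.4 kcal/mol is the median size of a barrier's move and 0.3 kcal/mol that of a gap's; eight of ten gaps move by 0.6 kcal/mol or less; among the 75 pairs with a called gap in the gas phase the order is the same in the conductor-like model of toluene for 71, the other way round for none and too close to call for 4; this pair is one of those counted.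

Where a further pair of the class comes in, the gap in the conductor-like model of toluene is estimated as the gap in the gas phase, plus or minus 0.6 kcal/mol in eight cases of ten; a single barrier is another matter: its median move, 1.4 kcal/mol, is at least twice the gap's, 0.3 kcal/mol; the 0.6 kcal/mol comes from the spread of the gaps' moves and says nothing of the error of the continuum model.

With 0.4 kcal/mol, the move of this pair's gap lies within the allowance of 0.6 kcal/mol; in the gas phase the two are too close to call; in the conductor-like model of toluene the dimethoxymethyl member has the lower barrier.

How often such an estimate holds was counted on some computed cases of the class; for further cases it may hold less often.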